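`CC[c:4]1o[cH:9][cH:3][cH:7]1.COC(OC)[CH:5]=[O:2]`

Start with what hangs on the reacting atoms. The diene partner is the furan `CC[c:4]1[cH:7][cH:3][cH:9]o1`, and its two ring carbons bonded to the ring oxygen are C4 and C9. C4 carries an ethyl group and C9 carries a hydrogen. The aldehyde partner brings C5 and O2, and it comes in two versions. One is `COC([CH:5]=[O:2])OC`, with a dimethoxymethyl group on C5. The other is `[O:2]=[CH:5]c1ccccc1Cl`, with a 2-chlorophenyl group on C5. The reaction of the dimethoxymethyl member is drawn as `CC[c:4]1o[cH:9][cH:3][cH:7]1.COC(OC)[CH:5]=[O:2]>>CC[C@:4]12O[C@H:9]([CH:3]=[CH:7]1)[C@H:5](C(OC)OC)[O:2]2`, and that of the 2-chlorophenyl member as `CC[c:4]1o[cH:9][cH:3][cH:7]1.Clc1ccccc1[CH:5]=[O:2]>>CC[C@@:4]12O[C@@H:9]([CH:3]=[CH:7]1)[C@@H:5](c1ccccc1Cl)[O:2]2`. Two bonds form, C9-C5 and C4-O2. C3-C7 rises to a double bond, while C9-C3, C7-C4 and C5-O2 each drop to a single bond. The group that was changed sits on C5, an atom that gains a bond. The furan and its ethyl group stay as they are.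

From the structures the forecaster expected the 2-chlorophenyl group to help through conjugation with the carbonyl, which would lower its acceptor orbital. The forecaster reasoned that the chlorine would withdraw further by induction. The forecaster expected the flat ring to lie over the furan at small cost, and it expected favourable contact between the two pi systems. The forecaster thought that the two methoxy oxygens would give some inductive help, but it reasoned that the saturated carbon would offer no conjugation. The forecaster expected the two methoxy arms to push against the furan. The forecaster concluded that the 2-chlorophenyl member would have the lower barrier, and it put a figure on the gap.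

Here the level is ωB97M-V/def2-TZVP//B3LYP-D3(BJ)/def2-SVP in the gas phase, energies are told in electronic energy and a barrier is measured from the separated molecules, save where something else is named. The blind forecast that the 2-chlorophenyl member would have the lower barrier does not hold: the barrier in electronic energy above the separated molecules at ωB97M-V/def2-TZVP//B3LYP-D3(BJ)/def2-SVP in the gas phase for the dimethoxymethyl member, 17.3 kcal/mol, is lower than that for the 2-chlorophenyl member, 18.9 kcal/mol. As for the size of the gap, the blind forecast of 2.0 kcal/mol for the gap by which the 2-chlorophenyl member would lie below the other, both barriers taken in electronic energy above the separated molecules at ωB97M-V/def2-TZVP//B3LYP-D3(BJ)/def2-SVP in the gas phase, came out 3.6 kcal/mol too large. Set side by side, the barrier in electronic energy above the separated molecules at ωB97M-V/def2-TZVP//B3LYP-D3(BJ)/def2-SVP in the gas phase of the dimethoxymethyl member lies 1.6 kcal/mol below that of the 2-chlorophenyl member.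

Now the transition states, member by member. By bond order is meant the Wiberg bond order in the IAO basis, by charge the IAO charge, at B3LYP-D3(BJ)/def2-SVP. The varied group stands on C5. The bond to ask about next is C9-C5, and then C4-O2. C9-C5 is further along than C4-O2 at the transition state of the dimethoxymethyl member. Turning to the other member, at the transition state of the 2-chlorophenyl member, C9-C5 is further along than C4-O2. On how evenly the two new bonds form, the synchronicity at the transition state of the 2-chlorophenyl member, 0.80, is larger than that at the transition state of the dimethoxymethyl member, 0.73. Beyond that, the two members are about the same in the mean share of their change in bond order that the two forming bonds have made, the charge on C9, the charge on C4, the charge on C5 and the charge on O2, all at the transition state. Along the path, the transition state is central in both members.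

At the product end, the reaction energy in electronic energy between the separate, relaxed molecules of the two sides at ωB97M-V/def2-TZVP//B3LYP-D3(BJ)/def2-SVP in the gas phase for the 2-chlorophenyl member, -1.3 kcal/mol, is higher than that for the dimethoxymethyl member, -4.6 kcal/mol. Beside these energies stands the pair of barriers from the method that built the geometries: the barrier in electronic energy above the separated molecules at B3LYP-D3(BJ)/def2-SVP in the gas phase for the dimethoxymethyl member, 16.0 kcal/mol, is lower than that for the 2-chlorophenyl member, 18.5 kcal/mol.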